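`O=[S@:5]1[CH2:2][CH:8]=[CH:4][C@H:9](c2ncco2)[O:3]1>>O=[S:5]=[O:3].c1coc(/[CH:9]=[CH:4]/[CH:8]=[CH2:2])n1`

`O=[N+]([O-])c1cccc([C@H:9]2[CH:4]=[CH:8][CH2:2][S@:5](=O)[O:3]2)c1>>O=[N+]([O-])c1cccc(/[CH:9]=[CH:4]/[CH:8]=[CH2:2])c1.O=[S:5]=[O:3]`

Read from left to right, both reactions drawn here are of one class: each is a retro-hetero-Diels-Alder loss of sulfur dioxide from a sultine to a diene.

The oxazol-2-yl member and the 3-nitrophenyl member share one ring of six atoms, running S5, C2, C8, C4, C9, O3 and back to S5. S5 is a sulfur atom that carries an exocyclic oxygen and is bonded to the methylene carbon C2 and to the ring oxygen O3. C8 and C4 are joined by the ring's one carbon-carbon double bond, and C9 is a saturated carbon with one hydrogen, bonded to C4, O3 and the varied group. In both reactions two bonds break, C2-S5 and C9-O3, and no new bond appears between atoms that were apart. The remaining bonds of the ring shift: C2-C8 rises to a double bond, C4-C9 rises to a double bond, C8-C4 drops to a single bond, and O3-S5 rises to a double bond. In each transition state the reacting atoms form a ring of six atoms, and the shape is exo. The one group that is changed stands on C9, which loses its bond to O3. The oxazol-2-yl member has there a five-membered ring holding one nitrogen and one oxygen, attached through the carbon between those two atoms. The 3-nitrophenyl member has there a benzene ring with a nitro group meta to C9. Each reaction gives two products. One is sulfur dioxide, made of S5, O3 and the exocyclic oxygen. The other is a diene with C2 as its methylene end and C9, carrying the changed group, at the opposite end, and its C4-C9 double bond is drawn trans.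

Both kinds of energy rest on the geometries computed at B3LYP-D3(BJ)/def2-SVP, and the harmonic frequencies are computed there too; for either member a barrier is the height above the reactant at its lowest located minimum; the barriers are given at B3LYP-D3(BJ)/def2-SVP, in the gas phase, all of them; no lower barrier is named where the two lie within 1.0 kcal/mol; 298.15 K and 1 atm, ideal gas, are the conditions of the free energies.

The barriers in electronic energy are 14.0 kcal/mol for the oxazol-2-yl member and 15.9 kcal/mol for the 3-nitrophenyl member: the two lie 1.9 kcal/mol apart, and the oxazol-2-yl member has the lower barrier.

The oxazol-2-yl member comes to a barrier of 12.9 kcal/mol in free energy, the 3-nitrophenyl member to one of 15.1 kcal/mol; between the two lies a gap of 2.2 kcal/mol, the oxazol-2-yl member being the lower.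

Going from electronic energy to free energy, the barrier of the oxazol-2-yl member moves by -1.1 kcal/mol, that of the 3-nitrophenyl member by -0.8 kcal/mol: the gap (the 3-nitrophenyl member's barrier less the oxazol-2-yl member's) goes from +1.9 kcal/mol to +2.2 kcal/mol and so moves by 0.3 kcal/mol.

For the 289 pairs counted in this class, which 249 reactions make up, by size, the median move is 1.9 kcal/mol for a barrier and 0.3 kcal/mol for a gap, and eight gaps of ten move by 0.6 kcal/mol or less; counted over the 148 pairs whose gap is called in electronic energy: the same order in free energy in 138, the other order in none, too close to call in 10; the count takes in this pair too.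

When a further pair of the class is taken up, the gap in electronic energy carries over to free energy as it is, within 0.6 kcal/mol in eight cases of ten; against a gap's 0.3 kcal/mol, a barrier's own median move is 1.9 kcal/mol: twice as much or more; what is counted is what the change of the kind of energy does to a pair's gap, not the error of the harmonic treatment.

Worked on this pair: a move of 0.3 kcal/mol, within the allowance of 0.6 kcal/mol; the pair's order holds: the oxazol-2-yl member has the lower barrier in electronic energy and in free energy.

How often such an estimate holds was counted on some computed cases of the class; for further cases it may hold less often.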